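`COC[N:6]=[N+:9]=[N-:7].c1coc(C[C:3]#[CH:2])n1>>COC[n:6]1[n:9][n:7][c:3](Cc2ncco2)[cH:2]1`

`C[N:6]=[N+:9]=[N-:7].c1coc(C[C:3]#[CH:2])n1>>C[n:6]1[n:9][n:7][c:3](Cc2ncco2)[cH:2]1`

Taken from left to right as drawn, each of the two reactions is a 1,3-dipolar cycloaddition of an azide to an alkyne.

The methoxymethyl member and the methyl member share one left-hand partner, a terminal alkyne: C2 carries hydrogen, C3 carries a methylene carbon, and that carbon joins an oxazole ring at the ring carbon between oxygen and nitrogen. The other left-hand partner in each is an azide, a chain of N6, N9 and N7, with the positive formal charge on N9 and the negative one on N7. Each right-hand side is a single molecule, in which N6, N9, N7, C3 and C2 make up a ring of five atoms without formal charges. Two bonds stand on the right-hand side that the left-hand side lacks: N6-C2 and N7-C3 form in both members. No bond is gone altogether: C2-C3 is drawn as a triple bond on the left and a ring bond on the right, and N6-N9 and N9-N7 each as a double bond on the left and a ring bond on the right. The one group changed is that on N6: methoxymethyl in the methoxymethyl member, methyl in the methyl member. On both sides it sits directly on N6, an end of the new bond N6-C2. In the methoxymethyl member, the carbon attached to N6 bears the oxygen.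

The reaction energies compared are electronic ones, for the gas phase; both reaction energies are defined alike: the difference between the separate, relaxed molecules of the two sides, with the left-hand side subtracted; the structures of reactants and products were optimised once, at B3LYP-D3(BJ)/def2-SVP, and both levels use them; lower means more negative or less positive, and a lower member is named only where the two differ by more than 1.0 kcal/mol.

At B3LYP/def2-SVP the reaction energy of the methoxymethyl member is -71.8 kcal/mol and that of the methyl member -73.0 kcal/mol: a difference of 1.2 kcal/mol, and the methyl member lies lower.

At B3LYP-D3(BJ)/def2-SVP the methoxymethyl member shows a reaction energy of -77.8 kcal/mol, the methyl member one of -78.4 kcal/mol; the two differ by 0.6 kcal/mol: too close to call.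

Subtracting the methoxymethyl member's reaction energy from the methyl member's gives the energy of a formal exchange: the methyl member's reaction forwards, the methoxymethyl member's backwards.

The shifts from B3LYP/def2-SVP to B3LYP-D3(BJ)/def2-SVP are -6.0 kcal/mol (the methoxymethyl member) and -5.4 kcal/mol (the methyl member); the difference was -1.2 kcal/mol and becomes -0.6 kcal/mol: a change of 0.6 kcal/mol.

From 504 reactions of this class 697 pairs were formed and counted: by size, reaction energies shift by 6.4 kcal/mol in the median and differences change by 0.5 kcal/mol; eight in ten differences change by no more than 1.0 kcal/mol; a lower member is named at B3LYP/def2-SVP in 446 pairs; at B3LYP-D3(BJ)/def2-SVP that member stays lower in 388, gives way in 4, and the call is too close in 54; this pair was itself counted for the class.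

For a pair of the class that was not counted, estimate the difference at B3LYP-D3(BJ)/def2-SVP by the one at B3LYP/def2-SVP; eight times out of ten the two lie within 1.0 kcal/mol; the lower member stays the lower in 388 of 446 pairs that can be ranked; single reaction energies are shifted at least twice as much, 6.4 kcal/mol against 0.5 kcal/mol in the median; whether either level is right in itself, these counts do not say.

For this pair the rule is off by 0.6 kcal/mol, a miss within the 1.0 kcal/mol that covers eight pairs in ten; the methyl member lies lower at B3LYP/def2-SVP, while at B3LYP-D3(BJ)/def2-SVP no lower member can be named.

How often such an estimate holds was counted on some computed cases of the class; for further cases it may hold less often.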